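How high is the barrier of this step, and what do I allow for on a next step of its class?

Let us begin with the reaction as drawn, and with the groups that sit on its reacting atoms: `C[SiH:6](C)[CH2:5]/[CH:2]=[CH:3]/c1cccc(C#N)c1>>C[SiH:6](C)[C@@H:3](c1cccc(C#N)c1)[CH:2]=[CH2:5]`. The step drawn here, read from left to right, is a 1,3-silyl shift of an allylsilane.

Take the reactant from its silicon end. Si6 carries two methyl groups and one hydrogen, and its fourth bond goes to C5. C5 is a methylene carbon with two hydrogens, joined by a single bond to C2. C2 bears one hydrogen and is joined by a double bond to C3. C3 bears one hydrogen and a benzene ring, and that ring carries a cyano group meta to the ring carbon joined to C3. Across the C2-C3 double bond, C5 and the ring stand trans as drawn. The reacting atoms therefore make up a chain of three carbons, with silicon on one end and the ring on the other.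

Now compare the two sides of the arrow. Si6-C5 breaks and Si6-C3 forms, which takes the silicon from the methylene end of the chain to the carbon that bears the ring. In the same step, C2-C3 drops to a single bond and C5-C2 rises to a double bond. The two methyl groups and the hydrogen on Si6 stay where they are, and so do the ring and its cyano group. What is new in the product is a terminal vinyl group made of C2 and C5. C3 now bears silicon, the ring, one hydrogen and that vinyl group, and it is drawn with one defined configuration.

On geometries from B3LYP-D3(BJ)/def2-SVP throughout: electronic energies in the gas phase, with barriers from the reactant at its lowest located minimum. This step's barrier is 49.9 kcal/mol at B3LYP/def2-SVP and 47.2 kcal/mol at B3LYP-D3(BJ)/def2-SVP: it moves by -2.7 kcal/mol. Among the 138 steps of its class computed alike the median move is -1.6 kcal/mol; between -2.6 kcal/mol and -0.4 kcal/mol lie eight of ten: this step lies under the lower end of that span. What to allow for on a next step of this class computed alike: 1.2 kcal/mol around the barrier at B3LYP/def2-SVP with the class's median added, as in eight of ten or more of these steps. For this step the sum is 48.3 kcal/mol and the barrier at B3LYP-D3(BJ)/def2-SVP 47.2 kcal/mol: 1.1 kcal/mol apart, within the allowance; that allowance is the span's longer side: a step can lie beyond the nearer end of the span and within the allowance; without the median added the miss is 2.7 kcal/mol; this step is itself among the 138 steps counted.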